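How high is the barrier when the hydrogen on a cobalt centre passes to a bound alkene? The complex in question is a cobalt hydride, and the step reads as follows: `[CoH:1]<-1(<-[C-]#[O+])(<-[CH:5](=[CH2:4]1)Cc1cc(c(cc1)OC([C@@H]1CCCN1)=O)OC)(<-[C-]#[O+])<-[P:3](c1ccccc1)(C)C>>[Co:1](<-[C-]#[O+])(<-[P:3](c1ccccc1)(C)C)([C@@H:5]([CH3:4])Cc1ccc(OC([C@H]2NCCC2)=O)c(OC)c1)<-[C-]#[O+]`

What happens here is a hydride shift from cobalt to the end carbon of a bound alkene. Arrows in the drawing mark atoms through which ligands lend electrons to the metal, and arrows from neighbouring carbons stand for one side-on hold. The ligands on Co1 at the start include dimethylphenylphosphine and two carbon monoxide ligands, and the side-on alkene carries at C5 a benzyl group whose ring bears a methoxy group and a proline ester. C4-H1 forms while Co1-H1 and Co1-C4 turn into an agostic contact. At the end H1 and C4 are held by Co1 in an agostic contact that is not drawn. The alkene starts turned across the bond from Co1 to H1 and has not fully lined up at the saddle point. On Co1, P3 starts beside H1, and at the end it still stands beside H1. Both geometries and energies were taken from a neural network potential, OrbMol v2; OrbMol v2 was fitted to ωB97M-V/def2-TZVPD, and a small network taught at that level on similar steps corrected energies and geometries alike. All three points were treated as singlets. One arrangement of the ligands was computed, and no other reactive group of the molecule was tested.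

The forecaster had the structures, the type of step, the method and a remark on the start, but no number. The forecaster judged that the metal, holding H1, the phosphine, both carbonyls and the side-on alkene, starts electronically saturated, and that insertion leaves an electron-poor alkyl with only a possible weak contact from a carbon-hydrogen bond at C4 to make up for this. It reasoned that the alkene, out of line with Co1-H1, must first turn about its bond to the metal, and that this turn adds to the barrier by weakening back-donation. It expected the phosphine beside H1, a stronger donor than carbonyl, to make the hydrogen more hydridic and help delivery to C4, while also holding the alkene more firmly and adding some crowding. It judged the bond from C5 to the metal, a secondary alkyl bearing the bulky benzylic chain, somewhat strained and weak, and it gave the remote ester and amine little weight unless the amine or a carbonyl oxygen lent slight stabilisation through space. The forecaster expected a moderate barrier, and it reasoned that trading a metal-hydrogen bond and an alkene hold for a strong carbon-hydrogen bond and a metal-carbon bond is offset by the lost coordination, leaving the step nearly thermoneutral and slightly uphill. It therefore placed the saddle fairly central to late, with H1 still near the metal and already well on its way to C4.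

Gas-phase electronic energy is meant, measured from the starting minimum. The step passes through a saddle point 15.4 kcal/mol above the start. A single starting conformer stands behind the barrier. The end lies 5.1 kcal/mol above the start. The same profile gives 10.3 kcal/mol for the reverse step. Electronic energies hold no zero-point energy, while a hydrogen moves in this step. The guess for the barrier, 15.0 kcal/mol, ended up 0.4 kcal/mol too low. For the end minus the start the forecast came to 3.0 kcal/mol, 2.1 kcal/mol too low.

The geometry follows the moving hydrogen. Co1-H1 goes from 1.47 Å through 1.49 Å at the saddle to 1.76 Å. C4-H1 runs from 1.60 Å in the transition state to 1.16 Å in the second minimum. At the transition state Co1-C4 measures 2.06 Å; it is 2.04 Å in the first minimum and 2.21 Å in the second minimum. C5-C4 runs from 1.40 Å through 1.42 Å at the saddle point to 1.50 Å, and Co1-C5 is 2.03 Å at the saddle and 1.96 Å in the second minimum. At the saddle point the angle C5-Co1-H1 comes to 80°, and the angle Co1-H1-C4 is 84° in the transition state. On C4-H1 at the transition state the forecaster named 1.62 Å, which is 0.02 Å too long, and for Co1-H1 at the transition state the forecast was 1.54 Å, 0.05 Å too long. Just this one step of the cycle was calculated. The calculation did not choose which carbon ends on cobalt; the drawing set it.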